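Start with what sits on the reacting atoms in `COc1cccc([C:1]#[N+:3][N-:4][C:8](OC)=[O:9])c1>>COc1cccc(-[c:1]2[o:9][c:8](OC)[n:4][n:3]2)c1`: C1 carries a phenyl ring with a methoxy group in the meta position, and C8 carries a methoxy group as well as its double bond to O9. The step drawn here, read from left to right, is a ring closure of an N-acyl nitrile imine to a 1,3,4-oxadiazole. The ring closes through the carbonyl oxygen of the alkoxycarbonyl group on nitrogen, not through that group's alkoxy oxygen.

What kind of molecule is the reactant? You can read it along a chain of five atoms: C1, N3, N4, C8, O9. C1 is joined to N3 by a triple bond. N3 bears a formal positive charge, and its neighbour N4 bears a formal negative charge. N4 is joined to C8 by a single bond, and C8 and O9 make up the carbonyl group.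

What has to happen to that chain in the drawing? Its two ends are joined: C1-O9 forms, and it is the one new bond. What becomes of the bonds in between? Write the product with localised double bonds and you can read them off. C1-N3 drops to a double bond. N4-C8 rises to a double bond. C8-O9 drops to a single bond.

And the formal charges? The product is drawn as a neutral molecule, with neither charge left on it. What is that product? It holds a five-membered ring of two carbons, two adjacent nitrogens and one oxygen, and the oxygen stands between the two carbons.

Nothing was optimised in a solvent model: the gas-phase geometries are kept, and the energy in such a model is computed on them as they are; each barrier stands above the reactant at its lowest located minimum; one level serves throughout, B3LYP-D3(BJ)/def2-SVP, and the energies are electronic. This step has a barrier of 10.9 kcal/mol in the gas phase and one of 12.1 kcal/mol in a conductor-like polarizable continuum model of toluene: the change of medium shifts the barrier by +1.2 kcal/mol. Among the steps counted for the class, 134 in all, the median of the shifts is +0.8 kcal/mol, and +0.3 kcal/mol to +1.0 kcal/mol is the span of eight in ten; this step, itself counted, lies above that span. Turning to a further step of this class, to get the barrier in the conductor-like model of toluene, add 0.8 kcal/mol to the one in the gas phase, plus or minus 0.5 kcal/mol (so far does the span reach from its median); that margin is on the change of medium alone; more than half of the median shift is margin here (0.5 kcal/mol of 0.8 kcal/mol): the direction carries to a further step, the size much less so. With this step's own numbers the rule reads 10.9 kcal/mol plus 0.8 kcal/mol, or 11.7 kcal/mol; computed in the conductor-like model of toluene, the barrier is 12.1 kcal/mol, so that 0.4 kcal/mol lies between the two, inside the margin; with nothing added the gap would be 1.2 kcal/mol; a step past the span's end nearer the median may still be inside the margin, which goes by the longer side.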